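`C[N:3]1[C:10](=[O:8])[C:5](=[O:6])[CH:7]=[C:9]1c1cccc([N+](=O)[O-])c1`

A: Two bonds have to break here, N3-C10 and C10-C5, and none forms: `C[N:3]1[C:10](=[O:8])[C:5](=[O:6])[CH:7]=[C:9]1c1cccc([N+](=O)[O-])c1>>C/[N:3]=[C:9](\c1cccc([N+](=O)[O-])c1)[CH:7]=[C:5]=[O:6].[C-:10]#[O+:8]`. As drawn, from left to right, this step is a loss of carbon monoxide from a pyrrole-2,3-dione to an imidoylketene.

B: Read the left side for me, atom by atom.

A: The reactant holds a five-membered ring. That ring runs from N3 through C10, C5, C7 and C9 back to N3. N3 carries a methyl group, C9 carries the nitrophenyl ring, and C7 carries the one hydrogen on the ring. C10 is double-bonded to O8, and C5 is double-bonded to O6.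

B: Both breaking bonds end on C10.

A: Yes, so C10 leaves the ring with O8 as carbon monoxide. N3 keeps its methyl group and its link to C9, and C5 keeps O6 and its link to C7.

B: Now the right side, for the atoms that remain.

A: They form an open chain, from N3 through C9 and C7 to C5 and O6, with the nitrophenyl ring still on C9. N3-C9 rises to a double bond, C5-C7 rises to a double bond, and C7-C9 drops to a single bond, while in the departing carbon monoxide C10-O8 rises to a triple bond.

B: Which conventions do we work in?

A: Barriers are counted from the minimum at the reactant end of the path; unless something else is named they are given in electronic energy, in the gas phase, at B3LYP-D3(BJ)/def2-SVP. By bond order is meant the Wiberg bond order in the IAO basis.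

B: Take N3-C10 and C10-C5, the two bonds that break.

A: At 2% of the stretch of the path in which the bonds change the electronic energy at B3LYP-D3(BJ)/def2-SVP in the gas phase is 8.8 kcal/mol above the minimum at the reactant end of the path, with N3-C10 at 1.43 Å (bond order 1.07), C10-C5 at 1.71 Å (0.78).

B: Where does the transition state lie?

A: The transition state comes at 56% of the stretch of the path in which the bonds change. Judged by how far the bond changes have come, the transition state is late. The path runs in one stage.

B: How high is that saddle point?

A: The climb comes to a barrier of 44.7 kcal/mol in electronic energy above the minimum at the reactant end of the path at B3LYP-D3(BJ)/def2-SVP in the gas phase. Beside it stands a barrier of 42.7 kcal/mol in electronic energy above the minimum at the reactant end of the path at ωB97M-V/def2-TZVP//B3LYP-D3(BJ)/def2-SVP in the gas phase.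

B: What do N3-C10 and C10-C5 look like at the saddle point?

A: At 56% of the stretch of the path in which the bonds change the electronic energy at B3LYP-D3(BJ)/def2-SVP in the gas phase is 44.7 kcal/mol above the minimum at the reactant end of the path, with N3-C10 at 2.09 Å (bond order 0.32), C10-C5 at 2.28 Å (0.24).

B: Now N3-C10 and C10-C5 once more, past the transition state.

A: At 74% of the stretch of the path in which the bonds change the electronic energy at B3LYP-D3(BJ)/def2-SVP in the gas phase is 43.3 kcal/mol above the minimum at the reactant end of the path, with N3-C10 at 2.28 Å (bond order 0.20), C10-C5 at 2.53 Å (0.10). At 74% of that stretch the path is not yet at its end: the energy there lies 6.2 kcal/mol above the minimum at the product end of the path. The calculation gives a reaction energy of 37.1 kcal/mol in electronic energy between the minima at the two ends of the path at B3LYP-D3(BJ)/def2-SVP in the gas phase. This step's reaction energy is better taken from ωB97M-V/def2-TZVP, which on the same geometries gives +28.0 kcal/mol.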